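What could a forecaster see here, and what could it not? The forecaster had the drawn structures, the list of bonds that change, the level and the medium, and it had no energy or distance from the calculation. The step as drawn reads `c1(N(C)C)[cH:9][cH:3][c:2](N(c2nc(C)nc(N(CC)CC)n2)CC)c(C(F)(F)F)c1.[CH3:8]>>c1(N(CC)[C:2]2C(=CC(N(C)C)=[CH:9][C@H:3]2[CH3:8])C(F)(F)F)nc(N(CC)CC)nc(C)n1`. The step is an addition of a small carbon radical to a ring carbon of a six-membered aromatic ring.

What do the drawings settle? The one bond that forms is C3-C8, between the carbon of the methyl radical and a ring carbon that carries a hydrogen. C3 has C2 and C9 as ring neighbours. C2 bears the nitrogen that links the ring to the triazine, and the next ring carbon bears the trifluoromethyl group. C9 stands next to the carbon with the dimethylamino group. In the product as drawn, C2-C3 and C3-C9 each drop to a single bond. What the drawings leave open is the height of the barrier and the length of C3-C8 at the saddle point.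

The forecaster reasoned that the new carbon-carbon sigma bond would outweigh what the ring would give up, and that the transition state would be early. It expected the group on C2 to be twisted aside, leaving the ring reasonably open at C3. The forecaster expected the unpaired electron to spread over C2, C9 and, mistakenly, the carbon bearing the trifluoromethyl group, which is meta to C3; the third site is in fact the ring CH para to C3. The nitrogen on C2 should stabilise that spin, and the trifluoromethyl group should help a slightly nucleophilic radical. The dimethylamino group should add slightly to the ring's electron density. It concluded that the electronic barrier should sit slightly below that of benzene. It reasoned that joining two species into one should cost entropy and add to the free energy barrier. It expected C3-C8 to be long at such an early transition state.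

For the numbers, barriers start from the separate molecules, as gas-phase free energy (298 K, 1 atm, low modes after Grimme). Both energies and geometries were taken from the neural network potential OrbMol v2.

How high does the barrier lie? The calculation finds a barrier of 20.8 kcal/mol. The blind guess of 15.5 kcal/mol for the barrier lay 5.3 kcal/mol too low. One starting conformer lies behind the barrier.

How do the two sides of the step compare? The calculation reports a reaction energy that comes to -2.6 kcal/mol between the separate, relaxed molecules of both sides.

What happens to the ring around C3? The structures show a C2-C3 distance of 1.39 Å in the path's first minimum and a C3-C9 distance of 1.38 Å at the path's reactant end. Next come a C2-C3 distance of 1.41 Å in the transition state and a C3-C9 distance of 1.41 Å at the saddle. Then come a C2-C3 distance of 1.50 Å in the path's last minimum and a C3-C9 distance of 1.50 Å at the end of the path.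

How long is the bond that forms? The optimised structures show C3-C8 of length 1.54 Å in the path's last minimum and a C3-C8 distance of 2.16 Å in the transition state. The forecast of 2.28 Å for C3-C8 turned out 0.12 Å too long. The potential was trained to match ωB97M-V with def2-TZVPD. A shift fitted to DFT on like steps raised the energy of the separated reactants by four tenths of a kcal/mol.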